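Which groups sit on or next to the reacting atoms can be read from the reaction as drawn, `COC[C@@H]1C[C@H:2]2[N:5]=[N:8][C@@H:9]1[CH:1]=[N:6]2>>COC[C@@H]1C[CH:2]=[N:6][CH:1]=[CH:9]1.[N:8]#[N:5]`. The step drawn here, read from left to right, is a retro-Diels-Alder loss of dinitrogen from the bicyclic adduct of an azine and an alkene.

The reactant has a bicyclic skeleton whose two bridgehead carbons, C2 and C9, are joined by three links of two atoms each. One link is the nitrogen pair N5 and N8, doubly bonded to each other, with N5 on C2 and N8 on C9. The second link is C1 and N6, also doubly bonded to each other, with C1 on C9 and N6 on C2. The third link consists of two saturated carbons: a methylene next to C2 and, next to C9, a ring carbon that bears the methoxymethyl group. That group is the only substituent on the skeleton. It sits on no reacting atom: it stands one bond away from C9, and its ether oxygen is separated from the ring by a further methylene. C1, C2 and C9 each carry one hydrogen, while N5, N6 and N8 carry none. The drawing shows no formal charge. C2, C9 and the substituted ring carbon are drawn as stereocentres.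

C9-N8 breaks, and N5-C2 breaks in the same step. N8-N5 rises to a triple bond, and N5 and N8 end as free dinitrogen. In the other fragment, C9-C1 rises to a double bond, C2-N6 rises to a double bond, and N6-C1 drops to a single bond. No bond forms between atoms that are unbonded in the reactant.

New in the organic product is a monocyclic six-membered ring with a single nitrogen, N6, and double bonds at C2-N6 and C9-C1. C2 and C9 now each bear one hydrogen and a double bond, and the substituted ring carbon is the one stereocentre left.

Both barriers count from the reactant at its lowest located minimum, at B3LYP-D3(BJ)/def2-SVP, with geometries and harmonic frequencies of that level, as an ideal gas at 298.15 K and 1 atm; in this class one molecule passes through the saddle point. Added here are the changes in zero-point energy and thermal enthalpy and the entropy term, which is minus the temperature times the change in entropy. The barrier goes from 9.1 kcal/mol in electronic energy to 6.9 kcal/mol in free energy: by -2.2 kcal/mol. By itself the entropy term is -0.6 kcal/mol: on one molecule's way to the saddle point, translation and nearly all rotation stay as they were. Four in five of 214 counted reactions of the class show a correction from -2.4 kcal/mol to -1.9 kcal/mol, median -2.2 kcal/mol; here it lies inside that range. For a further reaction of the class: its electronic barrier less 2.2 kcal/mol, margin 0.3 kcal/mol: enough in at least four of five counted reactions. Here: 9.1 kcal/mol less 2.2 kcal/mol leaves 6.9 kcal/mol, against 6.9 kcal/mol computed: 0.0 kcal/mol apart, inside the margin.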